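Question: for the ring closure of `C/[N:8]=[N:2]/O[C:6](N)=[O:1]` to `C[N:8]1[O:1][C:6]2(N)O[N:2]12`, follow the changing bonds along the path and state where the transition state lies and how high the barrier is.

Answer. Start with what the drawn structures show. In the reactant, N8 carries a methyl group and is joined by a double bond to N2. N2 is bonded to an oxygen atom, and that oxygen is bonded to C6. C6 carries an amino group and is joined by a double bond to O1. The chain therefore runs from the methyl group through N8, N2 and the bridging oxygen to C6, with O1 and the amino group at its end.

In the product, two bonds are new. C6-N2 forms, and this closes a ring of three atoms made of C6, N2 and the bridging oxygen. N8-O1 forms, and this closes a ring of four atoms made of N8, O1, C6 and N2. The two rings share the C6-N2 edge, so the product is bicyclic. The double bond N2-N8 drops to a single bond, and C6-O1 drops to a single bond as well. The four reacting atoms are the ring of four atoms in the transition state. The methyl group stays on N8 and the amino group stays on C6 throughout.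

Three questions are open. How far have the two new bonds come at a given place on the path? Where on the path is the transition state? How high is the climb?

Two conventions are needed for the answers. For the bonds, by bond order is meant the Wiberg bond order in the IAO basis. For the energies, the level is B3LYP-D3(BJ)/def2-SVP in the gas phase and the energies are given in electronic energy, unless something else is named; a barrier is counted from the minimum at the reactant end of the path.

Look at the two new contacts in the middle of the path, where the four atoms already stand within reach of each other: the calculation gives that at 51% of the stretch of the path in which the bonds change the electronic energy at B3LYP-D3(BJ)/def2-SVP in the gas phase is 85.1 kcal/mol above the minimum at the reactant end of the path, with C6-N2 at 1.81 Å (bond order 0.23), N8-O1 at 1.77 Å (0.46). On each new bond singly, N8-O1 reaches half of its change at 52% of the stretch of the path in which the bonds change, and C6-N2 reaches half of its change at 64% of that stretch.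

Where is the top? According to the calculation, the transition state lies at 67% of that stretch, and judged by how far the bond changes have come, the transition state is late. As for the shape of the profile, the path runs in one stage.

How high is it? For the climb the calculation gives a 90.1 kcal/mol barrier in electronic energy above the minimum at the reactant end of the path at B3LYP-D3(BJ)/def2-SVP in the gas phase. With the second functional on the same geometries the calculation gives an 87.0 kcal/mol barrier in electronic energy above the minimum at the reactant end of the path at ωB97M-V/def2-TZVP//B3LYP-D3(BJ)/def2-SVP in the gas phase.

What remains is the product end, where the same two contacts and the energy are the things to read: the calculation gives that at 99% of the stretch of the path in which the bonds change the electronic energy at B3LYP-D3(BJ)/def2-SVP in the gas phase is 83.9 kcal/mol above the minimum at the reactant end of the path, with C6-N2 at 1.54 Å (bond order 0.75), N8-O1 at 1.51 Å (0.90).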